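Start with what sits where in `F[C:2]([CH:5]=[CH2:4])=[CH2:8].C/[N:6]=[CH:3]/C1OCCO1>>C[N:6]1[CH2:4][CH:5]=[C:2](F)[CH2:8][C@H:3]1C1OCCO1`. The imine carbon C3 carries the group that varies, here the 1,3-dioxolan-2-yl ring, and N6 carries a methyl group. In the diene `[CH2:4]=[CH:5][C:2](=[CH2:8])F` the fluorine sits on C2, next to the terminal methylene carbon C8. In the second imine, `C/[N:6]=[CH:3]/C1CC1`, a cyclopropyl ring stands on C3 and the rest of the reaction is drawn the same way. Two bonds form, C8-C3 and C4-N6, and a six-membered ring closes. As drawn, C3-N6 drops to a single bond, C2-C5 rises to a double bond, and C8-C2 and C5-C4 drop to single bonds. The varied group stands directly on an atom that gains a bond. The ring carbon touching C3 has two oxygens beside it in one member and two ring carbons in the other.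

The forecaster reasoned that the two oxygens would pull electron density away from C3 and make that carbon more electrophilic. It reasoned that the cyclopropyl ring would donate into the imine double bond and make a poorer partner for the diene. The forecaster expected the 1,3-dioxolan-2-yl member to have the lower barrier. It also guessed how wide the gap would be.

The level is ωB97M-V/def2-TZVP//B3LYP-D3(BJ)/def2-SVP in the gas phase, the energies are given in electronic energy and a barrier is counted from the separated molecules, unless something else is named. On the direction of the effect: the blind forecast that the 1,3-dioxolan-2-yl member would have the lower barrier holds: the barrier in electronic energy above the separated molecules at ωB97M-V/def2-TZVP//B3LYP-D3(BJ)/def2-SVP in the gas phase for the cyclopropyl member, 23.5 kcal/mol, is higher than that for the 1,3-dioxolan-2-yl member, 21.0 kcal/mol. The blind forecast of 2.0 kcal/mol for the gap by which the 1,3-dioxolan-2-yl member would lie below the other, both barriers taken in electronic energy above the separated molecules at ωB97M-V/def2-TZVP//B3LYP-D3(BJ)/def2-SVP in the gas phase, came out 0.5 kcal/mol too small, which counts as a hit. With the 1,3-dioxolan-2-yl group swapped for cyclopropyl on C3, the barrier in electronic energy above the separated molecules at ωB97M-V/def2-TZVP//B3LYP-D3(BJ)/def2-SVP in the gas phase of the cyclopropyl member lies 2.5 kcal/mol above that of the 1,3-dioxolan-2-yl member. The barrier in electronic energy above the separated molecules at B3LYP-D3(BJ)/def2-SVP in the gas phase for the cyclopropyl member, 17.7 kcal/mol, is higher than that for the 1,3-dioxolan-2-yl member, 12.9 kcal/mol.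

Now for the two transition states, where charges are IAO charges and bond orders are Wiberg bond orders in the IAO basis, at B3LYP-D3(BJ)/def2-SVP. The varied group sits on C3. The bond to ask about next is C8-C3. At its imine end, the charge on C3 at the transition state of the 1,3-dioxolan-2-yl member, -0.03 e, is more negative than that at the transition state of the cyclopropyl member, 0.01 e. At its diene end, the charge on C8 at the transition state of the cyclopropyl member, -0.42 e, is more negative than that at the transition state of the 1,3-dioxolan-2-yl member, -0.37 e. Across both forming bonds, the mean share of their change in bond order that the two forming bonds have made at the transition state of the 1,3-dioxolan-2-yl member, 38%, and that at the transition state of the cyclopropyl member, 38%, are about the same, and the transition state is early in both members. How evenly do the two bonds change? The synchronicity at the transition state of the cyclopropyl member, 0.51, is smaller than that at the transition state of the 1,3-dioxolan-2-yl member, 0.87. C4-N6 is further along than C8-C3 at the transition state of the cyclopropyl member. At the product end of the step, the reaction energy in electronic energy between the separate, relaxed molecules of the two sides at ωB97M-V/def2-TZVP//B3LYP-D3(BJ)/def2-SVP in the gas phase for the cyclopropyl member, -33.0 kcal/mol, is higher than that for the 1,3-dioxolan-2-yl member, -35.8 kcal/mol.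

That leaves the nitrogen end of C4-N6. On this atom, the charge on N6 at the transition state of the cyclopropyl member, -0.17 e, is more positive than that at the transition state of the 1,3-dioxolan-2-yl member, -0.25 e. Does the charge on N6 at the transition state go along with the barrier?

In this pair the lower barrier in electronic energy above the separated molecules at ωB97M-V/def2-TZVP//B3LYP-D3(BJ)/def2-SVP in the gas phase goes with the more negative charge on N6 at the transition state.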